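Question: for the triene `C\C=C/C=C\C(=C\Cl)C(F)(F)F`, how high is the barrier of each of the two hydrogen shifts open to its methyl group, and what separates their transition states?

Answer. The labelled reactant is `FC(F)(F)[C:3](/[CH:9]=[CH:2]\[CH:5]=[CH:6]/[CH3:7])=[CH:11]\Cl`. The methyl carbon C7 sits on C6 at one end of the chain and holds H7, the hydrogen that moves. C6-C5 is a double bond, C5-C2 a single bond and C2-C9 a double bond. C9 is joined to C3, which bears the trifluoromethyl group and is double-bonded to C11. C11 bears the chlorine.

Two carbons can receive H7. One path is the one-seven hydrogen shift to ZZ-triene: `FC(F)(F)[C:3](/[CH:9]=[CH:2]\[CH:5]=[CH:6]/[CH3:7])=[CH:11]\Cl>>FC(F)(F)/[C:3](=[CH:9]/[CH:2]=[CH:5]\[CH:6]=[CH2:7])[CH2:11]Cl`. Here the H7-C11 bond forms and the H7-C7 bond breaks. C7-C6, C5-C2 and C9-C3 rise to double bonds, while C6-C5, C2-C9 and C3-C11 drop to single bonds. The other path is the one-five hydrogen shift to ZZ-triene: `FC(F)(F)C(=C\Cl)/[CH:9]=[CH:2]\[CH:5]=[CH:6]/[CH3:7]>>FC(F)(F)/C(=C\Cl)[CH2:9]/[CH:2]=[CH:5]\[CH:6]=[CH2:7]`. Here the H7-C9 bond forms and the same H7-C7 bond breaks. C7-C6 and C5-C2 rise to double bonds, while C6-C5 and C2-C9 drop to single bonds. The double bond that carries the chlorine stays in place on this path.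

The forecaster reasoned that the tetrahedral C9 of the one-five product would cut the triene into a diene and a separate chlorinated alkene. It reasoned that the transition state would already feel part of that loss of conjugation. The forecaster expected that the one-seven path would keep a conjugated triene, with every double bond moved over by one position. It thought that this retained conjugation would already be expressed in the transition state. The forecaster reasoned that the chlorine and the neighbouring trifluoromethyl group would stabilise negative character arriving at C11. The forecaster expected that the one-seven path would have the lower barrier. It also guessed a value for the gap between the two barriers.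

What follows is electronic energy at ωB97M-V/def2-TZVP on geometries from B3LYP-D3(BJ)/def2-SVP in the gas phase wherever nothing else is named, with each barrier counted from the reactant at its lowest located minimum. The order of the two barriers: the blind forecast that the one-seven hydrogen shift to ZZ-triene path would have the lower barrier holds: the barrier in electronic energy above the reactant at its lowest located minimum at ωB97M-V/def2-TZVP//B3LYP-D3(BJ)/def2-SVP in the gas phase on the one-seven hydrogen shift to ZZ-triene path, 26.9 kcal/mol, is lower than that on the one-five hydrogen shift to ZZ-triene path, 40.1 kcal/mol. The blind forecast of 9.0 kcal/mol for the gap by which the one-seven hydrogen shift to ZZ-triene path would lie below the other, both barriers taken in electronic energy above the reactant at its lowest located minimum at ωB97M-V/def2-TZVP//B3LYP-D3(BJ)/def2-SVP in the gas phase, came out 4.2 kcal/mol too small.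

Now the moving hydrogen at each saddle point, where by bond order is meant the Wiberg bond order in the IAO basis, at B3LYP-D3(BJ)/def2-SVP. On the way to C11 the optimised structure has H7-C11 at 1.35 Å and H7-C7 at 1.36 Å at the transition state of the one-seven hydrogen shift to ZZ-triene path. H7-C11 has covered 49% of the way to its product bond order, and H7-C7 has covered 52% of the way to its product bond order. At the transition state of the one-seven hydrogen shift to ZZ-triene path, H7-C7 and H7-C11 are about equally far along.

On the way to C9 the optimised structure has H7-C9 at 1.46 Å and H7-C7 at 1.43 Å at the transition state of the one-five hydrogen shift to ZZ-triene path. H7-C9 has covered 47% of the way to its product bond order, and H7-C7 has covered 52% of the way to its product bond order. At the transition state of the one-five hydrogen shift to ZZ-triene path, H7-C7 and H7-C9 are about equally far along. As for the position of these saddle points along their paths, the transition state is central in both paths.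

The two products come next: the reaction energy in electronic energy between the separate, relaxed molecules of the two sides at ωB97M-V/def2-TZVP//B3LYP-D3(BJ)/def2-SVP in the gas phase on the one-five hydrogen shift to ZZ-triene path, 2.4 kcal/mol, is higher than that on the one-seven hydrogen shift to ZZ-triene path, -4.6 kcal/mol.

On the fork itself, the one-seven hydrogen shift to ZZ-triene path is favoured over the one-five hydrogen shift to ZZ-triene path, of the paths computed. As for the size of the gap, the barrier in electronic energy above the reactant at its lowest located minimum at ωB97M-V/def2-TZVP//B3LYP-D3(BJ)/def2-SVP in the gas phase of the one-five hydrogen shift to ZZ-triene path lies 13.2 kcal/mol above that of the one-seven hydrogen shift to ZZ-triene path. A second pair of barriers stands beside these: the barrier in electronic energy above the reactant at its lowest located minimum at B3LYP-D3(BJ)/def2-SVP in the gas phase on the one-seven hydrogen shift to ZZ-triene path, 19.8 kcal/mol, is lower than that on the one-five hydrogen shift to ZZ-triene path, 37.3 kcal/mol.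

What do the two saddle points share, and what separates them? In bond order, the share of its change in bond order that H7-C7 has made at the transition state of the one-seven hydrogen shift to ZZ-triene path, 52%, and that at the transition state of the one-five hydrogen shift to ZZ-triene path, 52%, are about the same. In length, H7-C7 at the transition state of the one-seven hydrogen shift to ZZ-triene path, 1.36 Å, is shorter than that bond at the transition state of the one-five hydrogen shift to ZZ-triene path, 1.43 Å.

And the H7-C7 distance at the transition state: does it go along with the barrier in this pair?

In this pair the lower barrier in electronic energy above the reactant at its lowest located minimum at ωB97M-V/def2-TZVP//B3LYP-D3(BJ)/def2-SVP in the gas phase goes with the shorter H7-C7 distance at the transition state.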